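In `CO[C:7](=O)[C@:4]1(C)[CH:2]=[CH:3][C:1](C=O)=[CH:6]1>>CO[C:7](=O)[C@@H:6]1[C:4](C)=[CH:2][CH:3]=[C:1]1C=O`, the bond C7-C6 has to be made and the bond C7-C4 has to be broken. C7 is the carbonyl carbon of the ester group. On the left it stands on C4, the ring carbon that also carries the methyl group. On the right it stands on C6, a ring carbon that carries a hydrogen on both sides of the arrow. The five-membered ring stays whole, with C4, C2, C3, C1 and C6 as its atoms, and the formyl group stays on C1.

As drawn, from left to right, this step is a [1,5]-sigmatropic shift of an acyl group around a cyclopentadiene ring.

What happens to the double bonds of the ring? Reading the two structures, C4-C2 rises to a double bond and C1-C3 rises to a double bond. C3-C2 drops to a single bond and C6-C1 drops to a single bond.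

Where do the structures of this step come from? The saddle point and the minima on both sides were optimised at B3LYP-D3(BJ)/def2-SVP, and each other level is a single point on those geometries. Three questions are open. How high is the barrier at the geometry's own level? What do the other levels give on the same structures? And how large is the shift from the geometry's own level to each of the others?

The setting, unless another is named: electronic energy, B3LYP-D3(BJ)/def2-SVP, the gas phase, with a barrier measured from the reactant at its lowest located minimum.

For the migration of the ester group, the calculation finds a barrier of 25.4 kcal/mol above the reactant at its lowest located minimum, in electronic energy at B3LYP-D3(BJ)/def2-SVP in the gas phase.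

Taking the dispersion term away yields a barrier of 25.1 kcal/mol above the reactant at its lowest located minimum, in electronic energy at B3LYP/def2-SVP//B3LYP-D3(BJ)/def2-SVP in the gas phase. Exchanging the basis set brings a barrier of 25.7 kcal/mol above the reactant at its lowest located minimum, in electronic energy at B3LYP-D3(BJ)/6-31G(d)//B3LYP-D3(BJ)/def2-SVP in the gas phase. A different functional on the original basis set brings a barrier of 27.0 kcal/mol above the reactant at its lowest located minimum, in electronic energy at ωB97X-D/def2-SVP//B3LYP-D3(BJ)/def2-SVP in the gas phase.

Now the reaction energies, from the reactant `COC(=O)[C@]1(C)C=CC(C=O)=C1` to the product `COC(=O)[C@@H]1C(C)=CC=C1C=O`, in the same order of levels. The geometry's own level brings a -8.2 kcal/mol reaction energy between the reactant and the product, each at its lowest located minimum, in electronic energy at B3LYP-D3(BJ)/def2-SVP in the gas phase. The single point with the dispersion term taken away brings a -8.0 kcal/mol reaction energy between the reactant and the product, each at its lowest located minimum, in electronic energy at B3LYP/def2-SVP//B3LYP-D3(BJ)/def2-SVP in the gas phase. The one with the other basis set brings a -8.0 kcal/mol reaction energy between the reactant and the product, each at its lowest located minimum, in electronic energy at B3LYP-D3(BJ)/6-31G(d)//B3LYP-D3(BJ)/def2-SVP in the gas phase. The one with the other functional brings a -7.2 kcal/mol reaction energy between the reactant and the product, each at its lowest located minimum, in electronic energy at ωB97X-D/def2-SVP//B3LYP-D3(BJ)/def2-SVP in the gas phase.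

How large is each shift in the barrier against the geometry's own level? The dispersion term comes up for this question in the first place.

At B3LYP-D3(BJ)/def2-SVP, in electronic energy, the D3(BJ) dispersion term moves the barrier, counted from the reactant at its lowest located minimum, by 0.3 kcal/mol: the two values count as about the same.

Next is the basis set. Going from B3LYP-D3(BJ)/def2-SVP to B3LYP-D3(BJ)/6-31G(d)//B3LYP-D3(BJ)/def2-SVP, in electronic energy in the gas phase, moves the barrier, counted from the reactant at its lowest located minimum, by 0.3 kcal/mol: the two values count as about the same.

The functional comes at the end of the series. Going from B3LYP-D3(BJ)/def2-SVP to ωB97X-D/def2-SVP//B3LYP-D3(BJ)/def2-SVP, in electronic energy in the gas phase, raises the barrier, counted from the reactant at its lowest located minimum, by 1.6 kcal/mol.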